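`C/[N+:2]([CH2-:7])=[CH:1]/[C:4](C)=O.CO/[CH:8]=[CH:3]/C`

The forecaster thought at once of the methoxy group on C8 in the reaction `C/[N+:2]([CH2-:7])=[CH:1]/[C:4](C)=O.CO/[CH:8]=[CH:3]/C>>CO[C@@H:8]1[CH2:7][N:2](C)[C@H:1]([C:4](C)=O)[C@H:3]1C`. As drawn, from left to right, this step is a 1,3-dipolar cycloaddition of an azomethine ylide to an alkene. Partner A is `[CH2-:7]/[N+:2](C)=[CH:1]\[C:4](C)=O`, which bears C1, N2, C4 and C7, and partner B is `C/[CH:3]=[CH:8]/OC`, which bears C3 and C8.

What can be read off the drawing? Partner A has an acetyl group on C1, a methyl group on N2 and a methylene end at C7, with a positive charge on N2 and a negative charge on C7. Partner B has a methyl group on C3 and a methoxy group on C8. Two new bonds form, C1-C3 and C7-C8. The product is a five-membered ring with one nitrogen in it.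

Which of the two new bonds should be the shorter at the transition state? The forecaster reasoned that the methoxy group made partner B rich in electrons. It expected the filled orbital of partner B to interact with the empty orbital of partner A. It reasoned that the methoxy group pushed electron density toward the methyl-bearing carbon C3. It also reasoned that the acetyl group pulled the empty orbital toward C1, which is probably mistaken, as in such a ylide that orbital should be larger on the methylene end C7. The forecaster concluded that C1 and C3 would pair as the two most polarized atoms. C1-C3 was expected to be the more advanced bond, and C7-C8 was expected to stay longer.

How high should the barrier be? The forecaster reasoned that the acetyl group stabilized the ylide and made it less reactive. It judged partner B an imperfect match for such a ylide. It also reasoned that the dipole remained reactive and that the ring closure would release a great deal of heat. The forecaster weighed these two sides against each other to reach its figure.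

What should the transition state look like? The forecaster reasoned that so exothermic a step would have a transition state close to the separated reactants. Both forming bonds should still be long at that point, and the forecaster concluded that the transition state would be early.

The calculation starts with the energy of the whole step. Unless something else is named, barriers are counted from the separated molecules and given in enthalpy, in the gas phase, at ωB97M-V/def2-TZVP//B3LYP-D3(BJ)/def2-SVP. The transition state computed for this step is the endo one; the exo one lies lower in energy. Endo and exo go by the alkene's methyl group here, and not by its ether group. Closing the ring comes with a reaction energy of -51.6 kcal/mol in enthalpy between the separate, relaxed molecules of the two sides at ωB97M-V/def2-TZVP//B3LYP-D3(BJ)/def2-SVP in the gas phase.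

What stands between the partners and the saddle point? Taken apart into the two partners and their contact, the 15.7 kcal/mol of electronic energy to distort partner A, the 13.7 kcal/mol of electronic energy to distort partner B and the electronic interaction energy of -23.0 kcal/mol between them add up to the barrier of 6.4 kcal/mol in electronic energy above the separated molecules at B3LYP-D3(BJ)/def2-SVP in the gas phase.

Now the barrier in enthalpy, at each of five levels. Keeping the structures of the saddle point and of the minima on both sides as B3LYP-D3(BJ)/def2-SVP gave them, the barrier in enthalpy above the separated molecules in the gas phase is 7.1 kcal/mol at B3LYP-D3(BJ)/def2-SVP, 17.2 kcal/mol at B3LYP/6-31G(d), 9.6 kcal/mol at PBE0-D3(BJ)/def2-TZVP, 13.3 kcal/mol at ωB97X-D/def2-TZVP and 12.1 kcal/mol at ωB97M-V/def2-TZVP. The blind forecast of 17.0 kcal/mol for the barrier in enthalpy above the separated molecules at ωB97M-V/def2-TZVP//B3LYP-D3(BJ)/def2-SVP in the gas phase turned out 4.9 kcal/mol too high.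

How long are the two new bonds? In the finished ring the calculation places C1-C3 at 1.57 Å at the product end of the path and C7-C8 at 1.55 Å. The optimised saddle point has C1-C3 at 2.47 Å at the transition state. The forecast of 2.25 Å for C1-C3 turned out 0.22 Å too short. The other new bond appears as C7-C8 at 2.10 Å. The forecast of 2.50 Å for C7-C8 turned out 0.40 Å too long.

How far have the bonds come at that point? Bond orders are Wiberg bond orders in the IAO basis and charges are IAO charges, at B3LYP-D3(BJ)/def2-SVP. The saddle point shows C1-C3 with a bond order of 0.26 at the transition state and C7-C8 with a bond order of 0.44. Inside the partners, the same structure carries C3-C8 with a bond order of 1.42, C1-C4 with a bond order of 1.17 and C7-N2 with a bond order of 1.29. C1-C3 has made 27% of its change in bond order, and C7-C8 has made 45% of its change in bond order. The two forming bonds have made 36% of their change in bond order on average. The blind forecast that the transition state would be early holds: the transition state is early.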